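The question is what number "the barrier" of this hydrogen shift stands for, given that one saddle point can be quoted in several ways.

The structures come first: `CC(C)(C)[C:9]#[N+:5][CH-:1]/[CH:6]=[CH:3]\[CH3:10]>>CC(C)(C)/[CH:9]=[N:5]/[CH:1]=[CH:6]\[CH:3]=[CH2:10]`. On the left, C9 carries a tert-butyl group and is triply bonded to N5, which bears the positive formal charge. N5 is joined to C1, which bears the negative formal charge. C1 is joined to C6, C6 is double-bonded to C3, and C3 carries the methyl carbon C10. H10 is one of the three hydrogens on C10. On the right, C9 holds the former H10 beside the tert-butyl group, and the chain of four carbons from C1 to C10 finishes in a methylene end.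

As drawn, from left to right, this step is a [1,6] shift of hydrogen from a methyl group, cis to the dipole on the far carbon of the vinyl group, to the nitrile carbon of a C-vinyl nitrile ylide, giving a 2-azatriene.

Reading the two sides against each other, H10-C9 forms and H10-C10 breaks. C10-C3 rises to a double bond, C6-C1 rises to a double bond, C3-C6 drops to a single bond, and C9-N5 drops from a triple to a double bond.

Three questions are open. How high is the saddle point above the reactant? From which structure does the count start? What do other levels of theory give on the same geometries?

An answer needs a convention for the energy, and what follows is electronic energy at ωB97M-V/def2-TZVP on geometries from B3LYP-D3(BJ)/def2-SVP in the gas phase, with each barrier counted from the reactant at its lowest located minimum, wherever nothing else is named. The hydrogen shift faces a barrier of 14.6 kcal/mol in electronic energy above the reactant at its lowest located minimum at ωB97M-V/def2-TZVP//B3LYP-D3(BJ)/def2-SVP in the gas phase.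

The count has a second starting point, the minimum at the reactant end of the path. The same saddle point carries a barrier of 13.0 kcal/mol in electronic energy above the minimum at the reactant end of the path at ωB97M-V/def2-TZVP//B3LYP-D3(BJ)/def2-SVP in the gas phase.

The level of theory is the remaining question. With the saddle point and the minima on both sides kept as optimised at B3LYP-D3(BJ)/def2-SVP, the barrier in electronic energy above the reactant at its lowest located minimum in the gas phase comes to 12.3 kcal/mol at B3LYP-D3(BJ)/def2-SVP, 13.8 kcal/mol at B3LYP-D3(BJ)/def2-TZVP, 14.6 kcal/mol at M06-2X/6-311+G(d,p), 13.8 kcal/mol at M06-2X/6-31G(d) and 14.6 kcal/mol at ωB97M-V/def2-TZVP.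

Three of these levels also come with a shift against the level of the geometries. Set against B3LYP-D3(BJ)/def2-SVP, B3LYP-D3(BJ)/def2-TZVP//B3LYP-D3(BJ)/def2-SVP raises the barrier, counted from the reactant at its lowest located minimum, by 1.5 kcal/mol; both barriers are in electronic energy in the gas phase. Next, set against B3LYP-D3(BJ)/def2-SVP, M06-2X/6-31G(d)//B3LYP-D3(BJ)/def2-SVP raises the barrier, counted from the reactant at its lowest located minimum, by 1.5 kcal/mol; both barriers are in electronic energy in the gas phase. Last, set against B3LYP-D3(BJ)/def2-SVP, M06-2X/6-311+G(d,p)//B3LYP-D3(BJ)/def2-SVP raises the barrier, counted from the reactant at its lowest located minimum, by 2.3 kcal/mol; both barriers are in electronic energy in the gas phase.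

Where does the step lead, once the hydrogen has reached C9?

The step has a -22.7 kcal/mol reaction energy in electronic energy between the minima at the two ends of the path at B3LYP-D3(BJ)/def2-SVP in the gas phase.

The step shows a -27.0 kcal/mol reaction energy in electronic energy between the minima at the two ends of the path at ωB97M-V/def2-TZVP//B3LYP-D3(BJ)/def2-SVP in the gas phase.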